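We start at the board with the reaction as drawn: `C/C=C/[CH:1]=[CH:8]/C(OCCC(C)C)=O.C1[CH:7]=[CH:9][CH:2]=[CH:6]1.C(c1cc(NC(=S)NC2CCCCC2)cc(c1)C(F)(F)F)(F)(F)F>>O(C(=O)[C@@H:8]1[C@@H:6]2[CH:2]=[CH:9][C@@H:7](C2)[C@H:1]1/C=C/C)CCC(C)C.C(Nc1cc(C(F)(F)F)cc(c1)C(F)(F)F)(=S)NC1CCCCC1`.

In kind, the step is a Diels-Alder reaction of an unsaturated carbonyl compound with a thiourea beside it.

Let us read the drawing. In the substrate, C1 and C8 share a double bond, with the ester group on C8 and a propenyl group on C1. In the cyclopentadiene, C7-C9 and C2-C6 are double bonds, C9-C2 is a single bond between them, and a methylene group closes the ring. The bonds C1-C7 and C8-C6 form. C1-C8, C7-C9 and C2-C6 each drop to a single bond, and C9-C2 becomes double. The aryl cyclohexyl thiourea stands on both sides of the arrow, unchanged as drawn.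

Before we look at any result, we retell a blind forecast. The forecaster saw the structures, the changing bonds, the method and what was asked, and no number. The forecaster expected the thiourea to hold the ester carbonyl oxygen through its two nitrogen-hydrogen groups. The forecaster reasoned that this contact should draw electron density from the reacting alkene. It argued that C1 should be the more electrophilic end and that C8 should take on enolate-like character. The forecaster expected C1-C7 to be the shorter of the forming bonds at the saddle point and C8-C6 to be the longer. It thought the propenyl group should work partly against this bias, but it judged that the electronic bias should prevail.

For the barrier, the forecaster assumed a bound, stacked arrangement of the partners in the gas phase. It expected this arrangement to raise the barrier compared with separated molecules. The forecaster reasoned that the reactive, pre-organized diene and the thiourea's activation should reduce the barrier. It expected the substitution at C1 and the lost conjugation between the propenyl and ester groups to make the dienophile less reactive. The forecaster judged that these effects should balance in one figure.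

Now we need energies. Barriers count from the starting minimum, as gas-phase electronic energy; at the start of the path the molecules lie together as a single complex. OrbMol v2 (a neural network potential) supplied energies and geometries. The potential was trained to match ωB97M-V with def2-TZVPD. A small network trained on similar steps at the potential's target DFT level corrected both geometries and energies.

How high is the climb? The calculation puts the step at an activation barrier of 18.9 kcal/mol. The blind guess of 17.0 kcal/mol for the barrier was 1.9 kcal/mol too low. For the overall step we write a -20.8 kcal/mol reaction energy between the two end minima, with the products together as one complex. The barrier is counted from one arrangement and conformer of the partners, and a lower one may exist.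

Now the bonds. Bond orders are Wiberg's, by GFN2-xTB. Our forming bonds show a C1-C7 bond order of 0.36 at the transition state and a C8-C6 bond order of 0.28. The double bond of the substrate has a C1-C8 bond order of 1.38. Around the diene we read a C7-C9 bond order of 1.44, a C9-C2 bond order of 1.41 and a C2-C6 bond order of 1.47.

Next come the distances. On the right of the board we note C1-C7 of length 1.57 Å at the product end and C8-C6 measuring 1.56 Å at the path's end. The optimised saddle structure has a C1-C7 separation of 2.12 Å at the transition state. The guess of 2.08 Å for C1-C7 came out 0.04 Å too short. We set its partner beside it on the board: C8-C6 at the transition state, 2.25 Å, is longer than C1-C7, 2.12 Å. The blind forecast of 2.50 Å for C8-C6 at the transition state turned out 0.25 Å too long. Not drawn is a hydrogen bond at all three points, from a hydrogen on nitrogen of the aryl cyclohexyl thiourea to a carbonyl oxygen. The drawing leaves out a hydrogen bond from another hydrogen on nitrogen of the aryl cyclohexyl thiourea to a carbonyl oxygen, present at all three points. The carbonyl group on the alkene lies under the diene (endo), and the other approach is not told here.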